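Read the drawing for what sits on the reacting atoms: `CO[c:3]1[cH:2][cH:10][cH:9]c(=O)[o:6]1.CC(=O)[C:4]#[CH:7]>>CO[C@@:3]12[CH:2]=[CH:10][C@@H:9](C(=O)[O:6]1)[CH:7]=[C:4]2C(C)=O`. C3 carries the methoxy group and the ring oxygen O6, and C2 is its other ring neighbour. C9 carries one hydrogen and stands next to the ring carbonyl carbon. On the alkyne, C4 carries the acetyl group and C7 is the terminal carbon with its hydrogen.

The step drawn here, read from left to right, is a Diels-Alder reaction of a 2-pyrone with an alkyne.

Two bonds form, C9-C7 and C3-C4. In the drawn product C2-C3 and C9-C10 drop to single bonds, C10-C2 rises to a double bond, and C7-C4 drops to a double bond.

The forecaster reasoned that both new bonds would form in the same transition state, so the path would have one stage. It reasoned that the methoxy group would feed the pyrone and the acetyl group would make C7 the electrophilic end. The forecaster expected C9-C7 to form before C3-C4, since C9 and C7 would be the natural nucleophile and electrophile and C3 would be flanked by the methoxy group and the ring oxygen. The forecaster thought an alkyne would be a reluctant partner for a pyrone, and it expected the acetyl and methoxy groups to help only part of the way. It judged that the transition state would be central, since the ring would give up its stabilisation while two strong new bonds would form.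

Now for the calculation. What follows is electronic energy at B3LYP-D3(BJ)/def2-SVP in the gas phase wherever nothing else is named, with each barrier counted from the complex of the two partners. Also, by bond order is meant the Wiberg bond order in the IAO basis.

How many stages does the path have? The blind forecast that the path would run in one stage holds: the path has a single stage.

Take the pairs C9-C7 and C3-C4: at 25% of the stretch of the path in which the bonds change the electronic energy at B3LYP-D3(BJ)/def2-SVP in the gas phase is 18.8 kcal/mol above the complex of the two partners, with C9-C7 at 2.01 Å (bond order 0.39), C3-C4 at 2.79 Å (0.08).

Where does the transition state lie? The transition state lies at 32% of the stretch of the path in which the bonds change. The blind forecast that the transition state would be central does not hold: the two forming bonds have made 33% of their change in bond order at the transition state, on average: by that measure (under 40% early, over 60% late) it is early; where it lies on the way, in per cent of the stretch, is another measure.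

The calculation gives a barrier in electronic energy above the complex of the two partners at ωB97M-V/def2-TZVP//B3LYP-D3(BJ)/def2-SVP in the gas phase that comes to 23.9 kcal/mol. Beside it stands a barrier in electronic energy above the complex of the two partners at B3LYP-D3(BJ)/def2-SVP in the gas phase that comes to 19.8 kcal/mol. The blind forecast of 27.0 kcal/mol for the barrier in electronic energy above the complex of the two partners at B3LYP-D3(BJ)/def2-SVP in the gas phase came out 7.2 kcal/mol too high.

Do C9-C7 and C3-C4 change together or one after the other? The blind forecast that C9-C7 would change before C3-C4 along the path holds: along the path C3-C4 lags behind C9-C7. In numbers, C9-C7 reaches half of its change at 30% of the stretch of the path in which the bonds change. For the second pair, C3-C4 reaches half of its change at 69% of that stretch.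

Now look at C3 and C4, the pair at the methoxy-bearing carbon: at 74% of the stretch of the path in which the bonds change the electronic energy at B3LYP-D3(BJ)/def2-SVP in the gas phase is 8.4 kcal/mol above the complex of the two partners, with C9-C7 at 1.58 Å (bond order 0.90), C3-C4 at 2.08 Å (0.54).

The point at 74% of that stretch is not the path's end: its energy stands 32.5 kcal/mol above the minimum at the product end of the path. The whole step comes out with a -24.1 kcal/mol reaction energy in electronic energy between the minima at the two ends of the path at B3LYP-D3(BJ)/def2-SVP in the gas phase.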